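`[CH:2]#[N+:1][CH2-:8].C/[CH:6]=[CH:3]/C>>C[C@@H:6]1[CH:2]=[N:1][CH2:8][C@H:3]1C`

`[CH:2]#[N+:1][CH2-:8].CS/[CH:3]=[CH:6]/C>>CS[C@H:3]1[CH2:8][N:1]=[CH:2][C@@H:6]1C`

Each of the two reactions drawn here, read from left to right, is a 1,3-dipolar cycloaddition of a nitrile ylide to an alkene.

Both reactions start from the same partner, the parent nitrile ylide: a three-atom chain of C2, N1 and C8, with one hydrogen on C2 and a methylene end at C8. Each reaction also uses a trans alkene whose C6 carries a methyl group. In both, C2-C6 forms and C8-C3 forms, while C6-C3 drops to a single bond and C2-N1 drops from a triple to a double bond. As drawn, no bond breaks. The one change sits directly on C3, an atom that gains a bond. The methyl member has a methyl group there. The methylthio member has a methylthio group there, attached through sulfur. Each product is a five-membered ring of four carbons and one nitrogen, with a carbon-nitrogen double bond in the ring. Two neighbouring ring carbons carry the substituents: a methyl group and the group that differs.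

A barrier means, for both members, the height above the separated molecules; the barriers are given at B3LYP-D3(BJ)/def2-SVP, in the gas phase, all of them; both kinds of energy are computed on one set of geometries, optimised at B3LYP-D3(BJ)/def2-SVP, with the harmonic frequencies from there; no lower barrier is named where the two lie within 1.0 kcal/mol; for the free energies every molecule counts as an ideal gas at 1 atm and 298.15 K; two freely moving molecules have become one body at the saddle point, which trades translation and rotation for vibration, and the free energy counts this trade where the electronic energy does not.

The methyl member comes to a barrier of 7.9 kcal/mol in electronic energy, the methylthio member to one of 5.0 kcal/mol; the methylthio member's is the lower by 2.9 kcal/mol.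

In free energy, the methyl member has a barrier of 20.5 kcal/mol and the methylthio member one of 18.3 kcal/mol; the gap is 2.2 kcal/mol, and the lower barrier is the methylthio member's.

With the change of the kind of energy the methyl member's barrier moves by +12.6 kcal/mol and the methylthio member's by +13.3 kcal/mol; with its sign, as the methylthio member's barrier less the methyl member's, the gap reads -2.9 kcal/mol and then -2.2 kcal/mol: a move of 0.7 kcal/mol.

Among 84 counted pairs that 96 reactions of the class form, by size, the median move is 13.1 kcal/mol for a barrier and 0.3 kcal/mol for a gap, and eight gaps of ten move by 0.7 kcal/mol or less; where the gap is called in electronic energy, in 57 pairs, the order holds in free energy in 55, turns in none and is too close to call in 2; this pair is among those counted.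

When a further pair of the class is taken up, what the gap is in electronic energy serves as the estimate in free energy, and eight of ten stay within 0.7 kcal/mol of that; a barrier by itself moves by 13.1 kcal/mol in the median, at least twice as far as a gap (0.3 kcal/mol); the 0.7 kcal/mol comes from the spread of the gaps' moves and says nothing of the error of the harmonic treatment.

With 0.7 kcal/mol, the move of this pair's gap lies within the allowance of 0.7 kcal/mol; the order of the two holds, with the methylthio member the lower in electronic energy as in free energy.

How often such an estimate holds was counted on some computed cases of the class; for further cases it may hold less often.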